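The alcohol `COC(OC)[CH2:8][OH:9]` carries its hydroxyl group on C8, and C8 is bonded to a carbon that bears two methoxy groups. The aldehyde `COC[CH:3]=[O:1]` has its carbonyl group at C3, and C3 is bonded to a methylene carbon that bears one methoxy group. Neither reacting carbon carries a methoxy group directly. The step under discussion is drawn as `COC(OC)[CH2:8][OH:9].COC[CH:3]=[O:1]>>COC(OC)[CH:8]=[O:9].COC[CH2:3][OH:1]`. As drawn, from left to right, this step is an uncatalysed transfer of two hydrogens from an alcohol to a carbonyl group. Read from the drawing, H8 moves from C8 to C3, and H9 moves from O9 to O1. The bonds H8-C8 and O9-H9 break, and H8-C3 and H9-O1 form. C8-O9 rises to a double bond and C3-O1 drops to a single bond.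

The forecaster reasoned that an uncatalysed transfer with no acid or metal to polarise the carbonyl should be demanding. It reasoned that the hydrogen crossing between the two carbons would have to pass through a nearly linear arrangement. The forecaster assumed that the cyclic arrangement would press the two carbon-oxygen units close together, with no strong charge separation to lower the cost. The forecaster judged that the substituted carbons beside C8 and C3 would help only marginally. For the energy of the whole step, the forecaster reasoned that two partners of like size should give a nearly balanced exchange. It expected the product aldehyde to be less stable, because its neighbouring dimethoxy carbon should withdraw electrons somewhat more than the single methoxy group of the reactant aldehyde. The forecaster concluded that the products should lie uphill of the reactants.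

What follows is electronic energy at ωB97M-V/def2-TZVP on geometries from B3LYP-D3(BJ)/def2-SVP in the gas phase, with each barrier counted from the separated molecules, wherever nothing else is named. On that footing the calculation finds a barrier that comes to 29.2 kcal/mol above the separated molecules, in electronic energy at ωB97M-V/def2-TZVP//B3LYP-D3(BJ)/def2-SVP in the gas phase. The blind forecast of 42.0 kcal/mol for the barrier in electronic energy above the separated molecules at ωB97M-V/def2-TZVP//B3LYP-D3(BJ)/def2-SVP in the gas phase lies 12.8 kcal/mol over the calculated value.

A second count for the same saddle point gives a barrier that comes to 38.5 kcal/mol above the complex of the two partners, in electronic energy at ωB97M-V/def2-TZVP//B3LYP-D3(BJ)/def2-SVP in the gas phase. Counted from the complex of the two partners the barrier in electronic energy at B3LYP-D3(BJ)/def2-SVP in the gas phase is 13.8 kcal/mol higher than counted from the separated molecules. One caution: in a basis of this size each partner borrows the other's basis functions once the two are close, which lowers the complex and the transition state by a few kcal/mol against the separated molecules (basis-set superposition).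

The choice of level is a separate question. Keeping the structures of the saddle point and of the minima on both sides as B3LYP-D3(BJ)/def2-SVP gave them, the barrier in electronic energy above the separated molecules in the gas phase is 20.2 kcal/mol at B3LYP-D3(BJ)/def2-SVP, 28.3 kcal/mol at B3LYP/6-31G(d), 18.2 kcal/mol at PBE0-D3(BJ)/def2-SVP and 29.2 kcal/mol at ωB97M-V/def2-TZVP. In electronic energy in the gas phase, the change from B3LYP-D3(BJ)/def2-SVP to B3LYP/6-31G(d)//B3LYP-D3(BJ)/def2-SVP raises the barrier, counted from the separated molecules, by 8.1 kcal/mol. In the other direction, in electronic energy in the gas phase, the change from B3LYP-D3(BJ)/def2-SVP to PBE0-D3(BJ)/def2-SVP//B3LYP-D3(BJ)/def2-SVP lowers the barrier, counted from the separated molecules, by 2.0 kcal/mol.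

The path closes with a reaction energy of 6.7 kcal/mol between the minima at the two ends of the path, in electronic energy at ωB97M-V/def2-TZVP//B3LYP-D3(BJ)/def2-SVP in the gas phase. The geometry's own level gives a reaction energy of 7.8 kcal/mol between the minima at the two ends of the path, in electronic energy at B3LYP-D3(BJ)/def2-SVP in the gas phase. The two sides, once apart, show a reaction energy of 1.2 kcal/mol between the separate, relaxed molecules of the two sides, in electronic energy at ωB97M-V/def2-TZVP//B3LYP-D3(BJ)/def2-SVP in the gas phase. The blind forecast of 1.5 kcal/mol for the reaction energy in electronic energy between the separate, relaxed molecules of the two sides at ωB97M-V/def2-TZVP//B3LYP-D3(BJ)/def2-SVP in the gas phase lies 0.3 kcal/mol over the calculated value and counts as a hit.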